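The reaction `CO[C:6]1=[CH:7][C@@H:1]2[O:9][C:3](=O)[C@H:11]1[C:5](C)=[C:10]2OC>>CO[c:6]1[cH:7][cH:1][c:10](OC)[c:5](C)[cH:11]1.O=[C:3]=[O:9]` asks for two bonds to be broken, C11-C3 and C1-O9, and for none to be made. The step drawn here, read from left to right, is a retro-Diels-Alder loss of carbon dioxide from the bicyclic adduct of a 2-pyrone and an alkyne. In the reactant, C1 and C11 are the bridgeheads, and three bridges join them: C7 and C6 with a double bond between them, C10 and C5 with a double bond between them, and O9 and C3, where C3 also carries a carbonyl oxygen. C6 and C10 each bear a methoxy group, and C5 bears a methyl group. With both bonds cut, C3, O9 and the carbonyl oxygen leave as carbon dioxide, and O9-C3 rises to a double bond. The carbon ring of the product has six members and keeps both methoxy groups and the methyl group.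

How high is the saddle point between these structures? From which starting point is that height counted? How far does the number move with the level of theory, and how far with a continuum medium?

For the energies, what follows is electronic energy at ωB97M-V/def2-TZVP on geometries from B3LYP-D3(BJ)/def2-SVP in the gas phase wherever nothing else is named, with each barrier counted from the reactant at its lowest located minimum. In the calculation, the loss of carbon dioxide passes through a saddle point with a barrier of 18.4 kcal/mol in electronic energy above the reactant at its lowest located minimum at ωB97M-V/def2-TZVP//B3LYP-D3(BJ)/def2-SVP in the gas phase. The minimum at the reactant end of the path is a second starting point. The same saddle point then carries a barrier of 17.8 kcal/mol in electronic energy above the minimum at the reactant end of the path at ωB97M-V/def2-TZVP//B3LYP-D3(BJ)/def2-SVP in the gas phase.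

The next question concerns the level of theory. Keeping the structures of the saddle point and of the minima on both sides as B3LYP-D3(BJ)/def2-SVP gave them, the barrier in electronic energy above the reactant at its lowest located minimum in the gas phase is 13.5 kcal/mol at B3LYP-D3(BJ)/def2-SVP, 20.3 kcal/mol at M06-2X/6-31G(d), 19.0 kcal/mol at M06-2X/def2-TZVP, 16.8 kcal/mol at ωB97X-D/6-311+G(d,p) and 18.4 kcal/mol at ωB97M-V/def2-TZVP. The level that supplied the geometries serves as the reference for three shifts. Set against B3LYP-D3(BJ)/def2-SVP, M06-2X/6-31G(d)//B3LYP-D3(BJ)/def2-SVP raises the barrier, counted from the reactant at its lowest located minimum, by 6.8 kcal/mol, both in electronic energy in the gas phase. Likewise, set against B3LYP-D3(BJ)/def2-SVP, M06-2X/def2-TZVP//B3LYP-D3(BJ)/def2-SVP raises the barrier, counted from the reactant at its lowest located minimum, by 5.5 kcal/mol, both in electronic energy in the gas phase. In the third case, set against B3LYP-D3(BJ)/def2-SVP, ωB97X-D/6-311+G(d,p)//B3LYP-D3(BJ)/def2-SVP raises the barrier, counted from the reactant at its lowest located minimum, by 3.3 kcal/mol, both in electronic energy in the gas phase.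

Four continuum treatments complete the comparison. Going from the gas phase to a conductor-like polarizable continuum model of acetonitrile at B3LYP-D3(BJ)/def2-SVP, in electronic energy, lowers the barrier, counted from the reactant at its lowest located minimum, by 3.0 kcal/mol, and going from the gas phase to the SMD (solvation model based on density) continuum model of acetonitrile at B3LYP-D3(BJ)/def2-SVP, in electronic energy, lowers the barrier, counted from the reactant at its lowest located minimum, by 2.8 kcal/mol. For the other solvent of the pair, going from the gas phase to a conductor-like polarizable continuum model of toluene at B3LYP-D3(BJ)/def2-SVP, in electronic energy, lowers the barrier, counted from the reactant at its lowest located minimum, by 1.6 kcal/mol, and going from the gas phase to the SMD (solvation model based on density) continuum model of toluene at B3LYP-D3(BJ)/def2-SVP, in electronic energy, lowers the barrier, counted from the reactant at its lowest located minimum, by 1.3 kcal/mol.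

The step has a reaction energy of -51.3 kcal/mol in electronic energy between the minima at the two ends of the path at B3LYP-D3(BJ)/def2-SVP in the gas phase. The path ends with a reaction energy of -45.9 kcal/mol in electronic energy between the minima at the two ends of the path at ωB97M-V/def2-TZVP//B3LYP-D3(BJ)/def2-SVP in the gas phase.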